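In `O=[S@:3]1[O:6][CH2:9][CH:5]=[CH:8][C@@H:4]1c1ccoc1>>O=[S:3]=[O:6].c1cc(/[CH:4]=[CH:8]\[CH:5]=[CH2:9])co1`, which bonds have to be made and broken, and where does this step stand in its class?

As drawn, from left to right, this step is a retro-hetero-Diels-Alder loss of sulfur dioxide from a sultine to a diene.

C4-S3 and C9-O6 are the two bonds that break. C4-C8 rises to a double bond, C5-C9 rises to a double bond, and O6-S3 rises to a double bond, while C8-C5 drops to a single bond. No two atoms that stand apart in the reactant end up bonded. On the left stands the sultine, a ring of six atoms running S3, O6, C9, C5, C8, C4 and back to S3. S3 carries, besides O6 and C4, an oxygen outside the ring through a sulfur-oxygen double bond, and it is drawn as a stereocentre. C4 is the second stereocentre; it bears one hydrogen and a furan ring, attached through a ring carbon that is not adjacent to the furan oxygen. C9 is a methylene group between O6 and C5, and C5 and C8 each bear one hydrogen. On the right stand two molecules. One is sulfur dioxide, made of S3, O6 and the outer oxygen. The other is the diene, a chain C4, C8, C5, C9 that ends in a methylene at C9 and holds the furan ring at C4, with the furan ring and C5 drawn cis across C4-C8.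

Reaction energies are differences between the separate, relaxed molecules of the two sides; one set of geometries, optimised at B3LYP-D3(BJ)/def2-SVP, serves both levels; all energies are electronic energies in the gas phase. From B3LYP-D3(BJ)/def2-SVP to ωB97M-V/def2-TZVP this step's reaction energy goes from 13.3 kcal/mol to 8.2 kcal/mol: a shift of -5.1 kcal/mol. For this class (326 counted steps), the shift has a median of -5.8 kcal/mol, eight of ten from -6.9 kcal/mol to -4.1 kcal/mol; among those counted, this step lies inside that span. Given a further step of the class, the estimate of the reaction energy at ωB97M-V/def2-TZVP is the value at B3LYP-D3(BJ)/def2-SVP less 5.8 kcal/mol; the margin is 1.7 kcal/mol, that span's farthest reach from its median; the margin is on the shift between the two levels alone, not on how accurate either level is. This step by the rule: 13.3 kcal/mol less 5.8 kcal/mol comes to 7.5 kcal/mol, where ωB97M-V/def2-TZVP gives 8.2 kcal/mol; 0.7 kcal/mol apart, inside the margin.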